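`O=C(C(F)(F)F)/[CH:6]=[S+:9]/[O-:7].COCC[C:2]#[CH:3]`

Five atoms, C6, S9, O7, C3 and C2, make up the ring in which the bonds change in the reaction `O=C(C(F)(F)F)/[CH:6]=[S+:9]/[O-:7].COCC[C:2]#[CH:3]>>COCC[C:2]1=[CH:3][O:7][S:9][C@@H:6]1C(=O)C(F)(F)F`. As drawn, from left to right, this step is a 1,3-dipolar cycloaddition of a sulfine (a thiocarbonyl oxide) to an alkyne. This sulfine has two forms, and this step starts from the one with the larger group on carbon across from the oxygen; its barrier and reaction energy count from that form alone.

In the sulfine, C6 carries a hydrogen and a carbonyl group bearing the trifluoromethyl group, and S9 carries O7. In the alkyne, C3 carries a hydrogen and C2 carries the chain that ends in the methoxy group. Two bonds form, C6-C2 and O7-C3, and they close the ring through S9. C6-S9 drops to a single bond. C2-C3 is drawn triple on the left and double on the right. At the transition state the carbonyl group on C6 is s-trans: its oxygen lies on the side of its bond to C6 away from the double bond C6-S9.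

The open questions concern energy. How high does the saddle point stand above the two starting molecules? Does that height remain one number once the kind of energy changes? And where does the path end relative to its start?

Unless the sentence names something else, read every energy as electronic energy at ωB97M-V/def2-TZVP on geometries from B3LYP-D3(BJ)/def2-SVP in the gas phase and every barrier as measured from the separated molecules. The calculation gives this saddle point a barrier that comes to 23.2 kcal/mol in electronic energy above the separated molecules at ωB97M-V/def2-TZVP//B3LYP-D3(BJ)/def2-SVP in the gas phase.

The zero-point energy is the first correction to consider, and the step then has a barrier that comes to 24.6 kcal/mol in electronic energy with zero-point energy above the separated molecules at ωB97M-V/def2-TZVP//B3LYP-D3(BJ)/def2-SVP in the gas phase. Enthalpy is the next kind of energy, and here the step shows a barrier that comes to 23.8 kcal/mol in enthalpy above the separated molecules at ωB97M-V/def2-TZVP//B3LYP-D3(BJ)/def2-SVP in the gas phase. Free energy comes next, and the saddle point now has a barrier that comes to 39.2 kcal/mol in free energy (harmonic, 1 atm) above the separated molecules at ωB97M-V/def2-TZVP//B3LYP-D3(BJ)/def2-SVP in the gas phase. Going from electronic energy to free energy (harmonic, 1 atm) at B3LYP-D3(BJ)/def2-SVP in the gas phase raises the barrier, counted from the separated molecules, by 16.0 kcal/mol. The treatment of the low modes is a further choice, and it leads to a barrier that comes to 39.5 kcal/mol in free energy (low modes after Grimme, 1 atm) above the separated molecules at ωB97M-V/def2-TZVP//B3LYP-D3(BJ)/def2-SVP in the gas phase.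

The last choice is the standard state. The standard state used for dissolved molecules refers each free energy to a fixed molar concentration of every species. On this footing the step has a barrier that comes to 37.4 kcal/mol in free energy (harmonic, 1 M) above the separated molecules at ωB97M-V/def2-TZVP//B3LYP-D3(BJ)/def2-SVP in the gas phase. The treatment of the low modes then brings a barrier that comes to 37.6 kcal/mol in free energy (low modes after Grimme, 1 M) above the separated molecules at ωB97M-V/def2-TZVP//B3LYP-D3(BJ)/def2-SVP in the gas phase.

The path ends at the ring. The step shows a reaction energy that comes to -54.3 kcal/mol in electronic energy between the minima at the two ends of the path at B3LYP-D3(BJ)/def2-SVP in the gas phase. The step has a reaction energy that comes to -45.5 kcal/mol in electronic energy between the minima at the two ends of the path at ωB97M-V/def2-TZVP//B3LYP-D3(BJ)/def2-SVP in the gas phase.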